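`c1cc(cc(C(F)(F)F)c1)C(c1[c:4]([O-:5])c(-c2n(ncc2)C)c(OC)cc1OC)=O.[Br:6][CH2:3]C=C`

When this phenoxide-type oxygen anion meets allyl bromide, what really changes at the carbon carrying the bromine?

At the transition state, how long are the two bonds at C3, and how high does the barrier lie? Let us read the reaction as drawn: `c1cc(cc(C(F)(F)F)c1)C(c1[c:4]([O-:5])c(-c2n(ncc2)C)c(OC)cc1OC)=O.[Br:6][CH2:3]C=C>>FC(F)(F)c1cccc(C(=O)c2c(cc(c([c:4]2[O:5][CH2:3]C=C)-c2ccnn2C)OC)OC)c1.[Br-:6]`. The step is an SN2 attack on an alkyl halide by an aryloxide.

Call the ring compound on the left the substrate. Its O5 carries the formal negative charge and sits on the ring carbon C4. One neighbour of C4 bears a ketone whose other side is a phenyl ring with a trifluoromethyl group. The other neighbour of C4 bears a methylated ring with two adjacent nitrogens. In the allyl bromide, C3 is a methylene carbon between the vinyl group and the bromine. O5-C3 forms, C3-Br6 breaks, and the bromine appears as bromide.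

Now the geometry. The allyl bromide has C3-Br6 measuring 1.98 Å in the path's first minimum. The second picture has 1.96 Å for O5-C3 and 2.58 Å for C3-Br6 at the saddle. How straight is the line through oxygen, carbon and bromine? The geometry shows an angle O5-C3-Br6 of 164° at the transition state. For comparison, the product has O5-C3 of length 1.45 Å in the path's last minimum.

How much bonding do those lengths carry? Here GFN2-xTB yielded charges and Wiberg bond orders. The saddle point has O5-C3 with a bond order of 0.35 at the transition state, beside C3-Br6 with a bond order of 0.39. What about the bond between the oxygen and its ring? The same structure has C4-O5 with a bond order of 1.30.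

Which partner hands over electrons? In the calculation, the substrate has given up charge at the saddle point, and the allyl bromide has taken up charge at the transition state.

Only the height remains. Energies and geometries were taken from OrbMol v2, a neural network potential. Here gas-phase free energy (low modes treated after Grimme, 298 K, 1 atm) is meant, counted from the two partners' complex, where nothing else is named. For this step the calculation arrives at a barrier of 17.1 kcal/mol. The barrier comes from one initial conformer. The potential approximates ωB97M-V in def2-TZVPD.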